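`C/[C:1](c1ccc(Br)cc1)=[S+:4]\[O-:3].FC(F)(F)[C:5]#[CH:9]`

The ring in which the bonds change holds five atoms, C1, S4 and O3 from one molecule and C5 and C9 from the other, and the step reads `C/[C:1](c1ccc(Br)cc1)=[S+:4]\[O-:3].FC(F)(F)[C:5]#[CH:9]>>C[C@:1]1(c2ccc(Br)cc2)[S:4][O:3][CH:9]=[C:5]1C(F)(F)F`. As drawn, from left to right, this step is a 1,3-dipolar cycloaddition of a sulfine (a thiocarbonyl oxide) to an alkyne. On the left side, C1 carries a methyl group and a phenyl ring with bromine in the para position, and a double bond joins it to S4. S4 bears a formal positive charge, and O3, attached to S4, bears a formal negative one. In the other molecule, a triple bond joins C5, which carries the trifluoromethyl group, to C9, which carries hydrogen. On the right side the formal charges are gone. Two bonds form, C1-C5 and O3-C9, and C1-S4 drops to a single bond. The product is drawn with a double bond between C5 and C9. How high does the saddle point between these two ends lie? Does that number stay the same when the level of theory changes, or when a solvent continuum surrounds the molecules?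

A height needs a convention: unless something else is named, an energy here is an electronic energy at ωB97M-V/def2-TZVP on geometries from B3LYP-D3(BJ)/def2-SVP in the gas phase, and a barrier is counted from the separated molecules. The calculation assigns this saddle point a barrier of 17.2 kcal/mol in electronic energy above the separated molecules at ωB97M-V/def2-TZVP//B3LYP-D3(BJ)/def2-SVP in the gas phase. The same structures can carry other energies. Side by side, on the geometries optimised at B3LYP-D3(BJ)/def2-SVP, the saddle point's and those of the minima on both sides, the barrier in electronic energy above the separated molecules in the gas phase comes to 6.6 kcal/mol at B3LYP-D3(BJ)/def2-SVP, 16.2 kcal/mol at B3LYP/6-31G(d), 18.3 kcal/mol at M06-2X/def2-TZVP and 17.2 kcal/mol at ωB97M-V/def2-TZVP. Each of two further levels then has its own shift. In electronic energy in the gas phase, the change from B3LYP-D3(BJ)/def2-SVP to B3LYP/6-31G(d)//B3LYP-D3(BJ)/def2-SVP raises the barrier, counted from the separated molecules, by 9.6 kcal/mol. In electronic energy in the gas phase, the change from B3LYP-D3(BJ)/def2-SVP to M06-2X/def2-TZVP//B3LYP-D3(BJ)/def2-SVP raises the barrier, counted from the separated molecules, by 11.7 kcal/mol.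

The surrounding medium comes last. Going from the gas phase to a conductor-like polarizable continuum model of acetonitrile at B3LYP-D3(BJ)/def2-SVP, in electronic energy, raises the barrier, counted from the separated molecules, by 3.4 kcal/mol, and going from the gas phase to the SMD (solvation model based on density) continuum model of acetonitrile at B3LYP-D3(BJ)/def2-SVP, in electronic energy, raises the barrier, counted from the separated molecules, by 2.8 kcal/mol. A second solvent gives another pair of shifts. Going from the gas phase to a conductor-like polarizable continuum model of toluene at B3LYP-D3(BJ)/def2-SVP, in electronic energy, raises the barrier, counted from the separated molecules, by 1.8 kcal/mol, and going from the gas phase to the SMD (solvation model based on density) continuum model of toluene at B3LYP-D3(BJ)/def2-SVP, in electronic energy, raises the barrier, counted from the separated molecules, by 1.8 kcal/mol.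

Where does the step lead? The step has a reaction energy of -55.1 kcal/mol in electronic energy between the minima at the two ends of the path at B3LYP-D3(BJ)/def2-SVP in the gas phase. The path shows a reaction energy of -48.0 kcal/mol in electronic energy between the minima at the two ends of the path at ωB97M-V/def2-TZVP//B3LYP-D3(BJ)/def2-SVP in the gas phase.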